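`C#C[C:7]1=[CH:3][CH:6]=[CH:2]C[CH2:4]1`

The step makes one bond, H4-C2, which forms, and gives up one, H4-C4, which breaks. The hydrogen H4 leaves the ring methylene carbon C4 of `C#C[C:7]1=[CH:3][CH:6]=[CH:2]C[CH2:4]1` and arrives at C2, the end of the diene unit that runs from C7 through C3 and C6. As drawn, the double bonds move along with it. C4-C7 rises to a double bond and C3-C6 rises to a double bond, while C7-C3 drops to a single bond and C6-C2 drops to a single bond. The product `C#C[C:7]1=[CH:4]C[CH2:2][CH:6]=[CH:3]1` is again a six-membered carbocycle with two ring double bonds, and the ethynyl group stays on C7 on both sides of the equation. Reactant and product are therefore isomers that differ in where the diene lies relative to the alkyne-bearing carbon.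

Two questions follow from these structures. How high is the barrier for passing H4 from C4 to C2? How does that number depend on the level at which the energy is evaluated? The convention comes before any energy: the level is B3LYP-D3(BJ)/def2-SVP in the gas phase and the energies are given in electronic energy, unless something else is named; a barrier is counted from the reactant at its lowest located minimum. The saddle point and the minima on both sides were optimised at that level only, and every other level enters as a single point on those structures.

For the isomerisation itself, the optimised minima yield a reaction energy of 2.2 kcal/mol in electronic energy between the separate, relaxed molecules of the two sides at B3LYP-D3(BJ)/def2-SVP in the gas phase. Removing the dispersion correction leaves a reaction energy of 2.1 kcal/mol in electronic energy between the separate, relaxed molecules of the two sides at B3LYP/def2-SVP//B3LYP-D3(BJ)/def2-SVP in the gas phase, and the remaining level returns a reaction energy of 1.5 kcal/mol in electronic energy between the separate, relaxed molecules of the two sides at ωB97X-D/def2-TZVP//B3LYP-D3(BJ)/def2-SVP in the gas phase.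

The barrier is taken in the same order of levels. On the role of the correction, at B3LYP-D3(BJ)/def2-SVP, in electronic energy, the D3(BJ) dispersion term moves the barrier, counted from the reactant at its lowest located minimum, by 0.6 kcal/mol, which counts as about the same. For the change of both functional and basis set, set against B3LYP-D3(BJ)/def2-SVP, ωB97X-D/def2-TZVP//B3LYP-D3(BJ)/def2-SVP raises the barrier, counted from the reactant at its lowest located minimum, by 1.6 kcal/mol, both in electronic energy in the gas phase. What is shown is limited to these three levels and this one saddle point: keeping the structures of the saddle point and of the minima on both sides as B3LYP-D3(BJ)/def2-SVP gave them, the barrier in electronic energy above the reactant at its lowest located minimum in the gas phase is 44.7 kcal/mol at B3LYP-D3(BJ)/def2-SVP, 45.3 kcal/mol at B3LYP/def2-SVP and 46.2 kcal/mol at ωB97X-D/def2-TZVP.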